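As a bench chemist I start with the groups in the drawing `CC(C)(C)[C:4]#[N+:7][CH-:6]/[C:3](C(F)(F)F)=[N:8]/C>>CC(C)(C)[c:4]1[n:8](C)[c:3](C(F)(F)F)[cH:6][n:7]1`: a tert-butyl group on C4, a methyl group on N8, a trifluoromethyl group on C3 and a hydrogen on C6.

As drawn, from left to right, this step is a ring closure of a C-imidoyl nitrile ylide to an imidazole.

The molecule on the left is an open chain with no ring in it. At one end of the chain, C4 and N7 share a triple bond. N7 carries a formal plus charge, and C6 carries a formal minus charge. At the other end, C3 and N8 share a double bond. The molecule on the right is a neutral imidazole, a five-membered ring of three carbons and two nitrogens. Each side of the arrow holds one molecule, made of the same atoms.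

The new bond is C4-N8. It joins the two ends of the chain and places C4 between the two nitrogens, N7 and N8. No connection between two atoms is broken. The rest of the change lies in the bond orders as drawn. C6-C3, a single bond on the left, rises to a double bond. C3-N8 drops to a single bond. C4-N7, triple on the left, is a double bond when the ring is written out with alternating bonds. The formal charges on N7 and C6 are gone on the right.

Everything here is at B3LYP-D3(BJ)/def2-SVP in the gas phase, the geometries and harmonic frequencies too; throughout this class one molecule becomes another; the two reaction energies told here are taken between the reactant and the product, each at its lowest located minimum, as the product side's energy less the reactant side's.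

The correction of this step is +3.1 kcal/mol: its reaction energy is -59.8 kcal/mol in electronic energy and -56.7 kcal/mol with zero-point energy.

The correction is a change in zero-point energy, the energy that every vibration keeps even at absolute zero: no molecule is gained or lost here, so the correction reflects stiffer or softer vibrations, not more or fewer of them.

Over all 17,607 computed steps in which one molecule becomes another, whatever their class, none larger than 26 non-hydrogen atoms, the middle one of the corrections is 0.0 kcal/mol; four in five stay between -0.9 kcal/mol and +1.9 kcal/mol; where no class is known, the rule by the count of molecules adds nothing to the electronic reaction energy; keep a margin of 1.9 kcal/mol.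

The 77 steps counted for this class have their median correction at +3.0 kcal/mol, and four in five of the corrections lie between +2.7 kcal/mol and +3.3 kcal/mol; this step's own correction lies inside that range.

The class's rule gives a further step's reaction energy with zero-point energy as its electronic reaction energy plus 3.0 kcal/mol, and its margin is 0.3 kcal/mol, and at least four in five of the counted corrections lie that near the median; it is the correction's spread that the margin measures: how accurate the reaction energy is at this level is another matter.

This step by the count of molecules: -59.8 kcal/mol unchanged, against -56.7 kcal/mol from the calculation, a gap of 3.1 kcal/mol, outside the count's margin of 1.9 kcal/mol.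

The class's rule yields -59.8 kcal/mol plus 3.0 kcal/mol, that is -56.8 kcal/mol, and leaves 0.1 kcal/mol to the computed -56.7 kcal/mol: inside the class's margin of 0.3 kcal/mol; here the class's rule comes nearer. With the geometries unchanged, a better level, ωB97M-V/def2-TZVP, gives this step an electronic reaction energy of -67.1 kcal/mol.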